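`N[C:3](O)=[O:9].[H]/[N:8]=[C:6](/C)N`

Let us start with what is drawn on the board. The amidine `[H]/[N:8]=[C:6](/C)N` is the same partner in both reactions. Its imine nitrogen is N8 and its carbon is C6, which carries a methyl and an amino group. The other partner brings a carbonyl group, C3 and O9, with an amino group on C3. In the hydroxy member, `N[C:3](=[O:9])O`, C3 also bears a hydroxy group; in the hydrogen member, `NC=O`, that place is taken by a hydrogen. The change therefore sits directly on an atom that receives a new bond. The whole step for the hydroxy member is `N[C:3](O)=[O:9].[H]/[N:8]=[C:6](/C)N>>C[C:6]1(N)[O:9][C:3](N)(O)[NH:8]1`. N8-C3 forms and C6-O9 forms, and the product contains a ring of four atoms.

What would we say from the structures alone? The forecaster reasoned that the step should depend on how readily the carbonyl carbon accepts the attack of the imine nitrogen. It reasoned that a second heteroatom group on that carbon would push electron density into the carbonyl and that the attack would become more difficult. The forecaster expected the hydrogen member to have the lower barrier, by a margin of several units.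

Before we write any energy on the board: what follows is electronic energy at ωB97M-V/def2-TZVP on geometries from B3LYP-D3(BJ)/def2-SVP in the gas phase wherever nothing else is named, with each barrier counted from the complex of the two partners. On the question of which member, the blind forecast that the hydrogen member would have the lower barrier holds: the barrier in electronic energy above the complex of the two partners at ωB97M-V/def2-TZVP//B3LYP-D3(BJ)/def2-SVP in the gas phase for the hydroxy member, 49.3 kcal/mol, is higher than that for the hydrogen member, 40.7 kcal/mol. As to the size of the gap, the blind forecast of 5.0 kcal/mol for the gap by which the hydrogen member would lie below the other, both barriers taken in electronic energy above the complex of the two partners at ωB97M-V/def2-TZVP//B3LYP-D3(BJ)/def2-SVP in the gas phase, came out 3.6 kcal/mol too small. Put side by side, the barrier in electronic energy above the complex of the two partners at ωB97M-V/def2-TZVP//B3LYP-D3(BJ)/def2-SVP in the gas phase of the hydroxy member lies 8.6 kcal/mol above that of the hydrogen member.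

Now we look at each transition state, where the reacting atoms form a ring of four atoms. One convention for this part: bond orders are Wiberg bond orders in the IAO basis, at B3LYP-D3(BJ)/def2-SVP. The group we changed stands on C3. The bond to ask about next is N8-C3, and here the share of its change in bond order that N8-C3 has made at the transition state of the hydroxy member, 83%, is larger than that at the transition state of the hydrogen member, 76%. Within each member we compare the two new bonds: at the transition state of the hydroxy member, C6-O9 is less advanced than N8-C3, and at the transition state of the hydrogen member, N8-C3 is further along than C6-O9. For the other new bond we note that the two members are about the same in the share of its change in bond order that C6-O9 has made and the synchronicity, all at the transition state. Averaged over both new bonds, the mean share of their change in bond order that the two forming bonds have made at the transition state of the hydroxy member, 55%, is larger than that at the transition state of the hydrogen member, 49%. As for where the saddle point lies along the path, the transition state is central in both members.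

What remains is where the step ends, and there the reaction energy in electronic energy between the minima at the two ends of the path at ωB97M-V/def2-TZVP//B3LYP-D3(BJ)/def2-SVP in the gas phase for the hydrogen member, 16.6 kcal/mol, is lower than that for the hydroxy member, 31.5 kcal/mol.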